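Student: What has to happen to the bonds in `C/C(C1CCC1)=[C:5]1/[CH2:3][C:2](=O)[O:4]1>>CC(C1CCC1)=[C:5]=[O:4].O=[C:2]=[CH2:3]`?

Tutor: C3-C5 and C2-O4 have to break, and those are the two bonds that go. The step drawn here, read from left to right, is a [2+2] cycloreversion of a 4-alkylidene beta-lactone to two ketenes. Start with the left side, `C/C(C1CCC1)=[C:5]1/[CH2:3][C:2](=O)[O:4]1`. Its four-membered ring runs through C2, C3, C5 and O4. C2 is the carbonyl carbon of the lactone, and it carries its carbonyl oxygen outside the ring. C3 is a methylene carbon between C2 and C5. C5 is bonded to O4 and holds an exocyclic double bond to a carbon that bears a methyl group and a cyclobutyl group. Each pair of atoms bonded on the right is already bonded on the left. The right side has two molecules. One is `CC(C1CCC1)=[C:5]=[O:4]`, a ketene with C5 at its centre and O4 as its oxygen, and its other end bears the methyl and cyclobutyl groups. Here O4 is bonded to C5 alone, and O4-C5 rises to a double bond. The other is `O=[C:2]=[CH2:3]`, the unsubstituted ketene, with C2 at its centre and C3 as its methylene end. In this molecule C3-C2 rises to a double bond.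

Electronic energies in the gas phase are used throughout; each reaction energy is taken between the separate, relaxed molecules of the two sides; one set of geometries, optimised at B3LYP-D3(BJ)/def2-SVP, serves both levels. At B3LYP/def2-SVP this step's reaction energy is 26.9 kcal/mol; at B3LYP-D3(BJ)/def2-SVP it is 30.6 kcal/mol: a shift of +3.7 kcal/mol. In this class, with 54 steps counted, the same change of level shifts the reaction energy by +3.9 kcal/mol in the median, by +3.2 kcal/mol to +5.5 kcal/mol in eight of ten; this step, one of those counted, lies inside that span. Given a further step of the class, the class's rule gives its reaction energy at B3LYP-D3(BJ)/def2-SVP as the one at B3LYP/def2-SVP plus 3.9 kcal/mol, allowing 1.6 kcal/mol, as far as that span reaches from the median; the margin is on the shift between the two levels alone, not on how accurate either level is. Worked on this step, 26.9 kcal/mol plus 3.9 kcal/mol makes 30.8 kcal/mol, where B3LYP-D3(BJ)/def2-SVP gives 30.6 kcal/mol, a gap of 0.2 kcal/mol, inside the margin.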